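`CC(C)(C)[N+:2](=[CH2:6])[O-:8].C[C:5]#[CH:9]`

C6-C9 and O8-C5 are the bonds that have to be made in `CC(C)(C)[N+:2](=[CH2:6])[O-:8].C[C:5]#[CH:9]>>CC(C)(C)[N:2]1[CH2:6][CH:9]=[C:5](C)[O:8]1`. The step drawn here, read from left to right, is a 1,3-dipolar cycloaddition of a nitrone to an alkyne.

What does the nitrone bring? Its structure is `CC(C)(C)[N+:2](=[CH2:6])[O-:8]`. N2 carries a tert-butyl group and a formal positive charge, and it is double-bonded to C6, a methylene carbon with two hydrogens. O8 is singly bonded to N2 and carries a formal negative charge. C6, N2 and O8 make a chain of three atoms, and the two new bonds start from its two ends, C6 and O8.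

What does the alkyne bring? Its structure is `C[C:5]#[CH:9]`, propyne. C5 and C9 share the triple bond. C9 is the terminal carbon and carries one hydrogen; C5 carries a methyl group and no hydrogen.

Which end meets which? The drawing pairs C6 with the terminal carbon C9, and O8 with C5, the carbon that bears the methyl group. The hydrogen on C9 and the methyl group on C5 stay where they are.

What happens to the bonds already there? C6-N2 drops to a single bond. C9-C5 drops to a double bond. N2 and O8 are joined by a single line on both sides of the arrow. No bond is broken outright in the drawing: every atom of the two reactants stays attached to the neighbours it began with.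

What is new in the product? The product, `CC(C)(C)[N:2]1[CH2:6][CH:9]=[C:5](C)[O:8]1`, holds a five-membered ring, closed by the two new bonds, and the tert-butyl group stays on the ring nitrogen N2. The formal charges on N2 and O8 are gone.

Both barriers are electronic energies in the gas phase, counted from the separated molecules, on geometries from B3LYP-D3(BJ)/def2-SVP. Between M06-2X/def2-TZVP and ωB97M-V/def2-TZVP this step's barrier moves by -1.1 kcal/mol: from 14.4 kcal/mol to 13.3 kcal/mol. For that change the class's median is -1.2 kcal/mol over 194 steps computed alike; eight of ten lie between -1.9 kcal/mol and -0.8 kcal/mol; this step lies inside that span. In eight of ten or more of these steps the class's median, added to the barrier at M06-2X/def2-TZVP, gave the barrier at ωB97M-V/def2-TZVP to within 0.7 kcal/mol: on a next step of the class computed alike allow for that much. On this step itself 14.4 kcal/mol with the median added gives 13.2 kcal/mol, 0.1 kcal/mol from the 13.3 kcal/mol at ωB97M-V/def2-TZVP: within that allowance.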